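Notes to self, for later. Reactant end of the path, all bonds still as drawn: `C[C:4](=[S:6])[O:9][c:1]1ccccc1Oc1ccccc1>>C[C:4]([S:6][c:1]1ccccc1Oc1ccccc1)=[O:9]`. Read the left side atom by atom. C4 carries a methyl group, a double bond to S6 and a single bond to O9. O9 goes on to C1, a carbon of a benzene ring. The ring atom next to C1 holds an ether oxygen, and that oxygen leads to a second benzene ring. The molecule has two six-membered rings. Now the right side. C4 still carries its methyl group and is still bonded to O9 and S6, but the double bond now goes to O9. S6 goes on to C1, and the ring with its ether oxygen comes across as drawn.

The step drawn here, read from left to right, is a 1,3 shift of an aryl group from oxygen to sulfur in O-aryl thiono compounds.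

Bond by bond, from the drawing: C1-S6 forms and C1-O9 breaks. In the group around C4, C4-S6 drops to a single bond and O9-C4 rises to a double bond. S6 and O9 sit on C4 on each side of the arrow, and the atom that swaps partner is C1.

For the numbers from here on, energies are given in electronic energy at B3LYP-D3(BJ)/def2-SVP in the gas phase and a barrier is counted from the minimum at the reactant end of the path, unless something else is named. Also, by bond order is meant the Wiberg bond order in the IAO basis.

Start the walk at C1 and look at its distances to S6 and O9. In the calculation, 3% of the way along the stretch of the path in which the bonds change, the electronic energy at B3LYP-D3(BJ)/def2-SVP in the gas phase lies 16.9 kcal/mol above the minimum at the reactant end of the path; C1-S6 measures 2.59 Å (bond order 0.07), C1-O9 measures 1.45 Å (0.91).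

Where does the transition state lie? The transition state comes at 50% of the stretch of the path in which the bonds change. How high does it stand? The climb comes out as a barrier of 41.9 kcal/mol at B3LYP-D3(BJ)/def2-SVP in the gas phase, in electronic energy, above the minimum at the reactant end of the path. Right beside that number stands a barrier of 44.1 kcal/mol at ωB97M-V/def2-TZVP//B3LYP-D3(BJ)/def2-SVP in the gas phase, in electronic energy, above the minimum at the reactant end of the path.

How far have C1-S6 and C1-O9 come at that point, going by their bond orders? Early or late is judged here by the bond orders: on average the two forming and breaking bonds have come 54% of their way at the transition state (early under 40%, late over 60%), which makes it central; the place on the way, in per cent of the stretch, is a second measure. Along the path the bonds change in one stage.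

Next look at C1 once more, with S6 and O9 as its two partners. In the computed path, 73% of the way along the stretch of the path in which the bonds change, the electronic energy at B3LYP-D3(BJ)/def2-SVP in the gas phase lies 33.3 kcal/mol above the minimum at the reactant end of the path; C1-S6 measures 2.14 Å (bond order 0.83), C1-O9 measures 2.07 Å (0.15).

At 73% of that stretch the path is not yet at its end: the energy there lies 45.2 kcal/mol above the minimum at the product end of the path. The step has a -11.9 kcal/mol reaction energy at B3LYP-D3(BJ)/def2-SVP in the gas phase, in electronic energy, between the minima at the two ends of the path.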